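The starting material, `C/[C:6](=[CH:8]/[CH:9]=[N:7]/CC#N)[O:3][SiH:5](C)C`, has a silicon atom, Si5, that carries one hydrogen and two methyl groups and is bonded to O3. O3 sits on C6, which also bears a methyl group and is double-bonded to C8. C8 carries one hydrogen and is joined by a single bond to C9. C9 also carries one hydrogen and is double-bonded to N7, so one end of the molecule is an imine. N7 bears the cyanomethyl group, a methylene carbon with the cyano group on it. Read along the chain O3, C6, C8, C9, N7, and the two double bonds sit in alternation, with an oxygen holding silicon at one end and a nitrogen holding none at the other.

The whole step as drawn is `C/[C:6](=[CH:8]/[CH:9]=[N:7]/CC#N)[O:3][SiH:5](C)C>>C[C:6](/[CH:8]=[CH:9]\[N:7](CC#N)[SiH:5](C)C)=[O:3]`. Silicon changes ends: N7-Si5 forms and O3-Si5 breaks in the same step. The double bonds in the chain answer to this. C6-O3 rises to a double bond and C9-C8 rises to a double bond, while C8-C6 drops to a single bond and N7-C9 drops to a single bond. The product, `C[C:6](=[O:3])/[CH:8]=[CH:9]\[N:7](CC#N)[SiH:5](C)C`, is therefore a methyl ketone at one end, with C6 as its carbonyl carbon. At the other end, N7 carries three groups: C9, the cyanomethyl group and the silicon group.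

How high is the pass for this transfer of silicon from oxygen to nitrogen?

No structure was relaxed in a solvent: each number there rests on single points at the gas-phase geometries and is set against the gas phase; energies are electronic, at B3LYP-D3(BJ)/def2-SVP, the barrier counted from the minimum at the reactant end of the path; 0.5 kcal/mol or less counts as about the same.

In the calculation, the step from the imine to the ketone has a barrier of 3.6 kcal/mol in the gas phase.

For acetonitrile, the conductor-like model lowers the barrier by 0.8 kcal/mol; SMD lowers it by 0.9 kcal/mol.

Si5 keeps its two methyl groups and its hydrogen on both sides of the arrow.

For toluene, the conductor-like model lowers the barrier by 0.4 kcal/mol; SMD lowers it by 0.3 kcal/mol: both count as about the same as in the gas phase.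

Acetonitrile and toluene leave the barrier about where the other does, 0.4 kcal/mol apart, both in the conductor-like model.

The cyano group stays on its methylene carbon throughout the step.

The charges are IAO charges.

The labelled atoms as drawn are the oxygen O3, the silicon Si5, the nitrogen N7 and the three chain carbons C6, C8 and C9, where N7-Si5 forms, O3-Si5 breaks, C9-C8 and C6-O3 each rise to a double bond, and N7-C9 and C8-C6 each drop to a single bond.

At the transition state the labelled atoms bear about as much charge, signs aside, as at the reactant end of the path.

In every 100 steps computed alike whose labelled atoms bear about as much charge, signs aside, at the transition state, acetonitrile in the conductor-like model lowers the barrier in 48, raises it in 17 and leaves it about the same in 35: this step belongs to the 48 with the lower barrier; in SMD acetonitrile lowers this step's barrier.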